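On the left of `c1ccc(CS[C:7]([O:6][CH2:4][CH:3]=[CH2:2])=[S:9])cc1>>c1ccc(CS[C:7](=[O:6])[S:9][CH2:2][CH:3]=[CH2:4])cc1`, C7 carries O6, a double bond to S9 and a benzylthio group, and O6 bears an allyl group through its methylene carbon C4. On the right, the allyl group sits on S9 through C2, and C7 bears a double bond to O6.

As drawn, from left to right, this step is a concerted [3,3] rearrangement of an O-allylic thiono compound to the S-allylic thiolo compound.

S9-C2 forms and O6-C4 breaks. C7-O6 rises to a double bond and S9-C7 drops to a single bond, while C4-C3 rises to a double bond and C3-C2 drops to a single bond. At the saddle point, the reacting atoms form a ring of six atoms in a boat shape.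

The forecaster reasoned that a carbon-sulfur double bond is weak because sulfur orbitals overlap poorly with carbon. The forecaster expected a carbon-oxygen double bond to be among the strongest pi bonds. The exchange should therefore be favourable, and the product would lie below the reactant. The forecaster argued that a boat should cost more than a chair because it would eclipse the allyl fragment against the thiocarbonyl fragment. The forecaster reasoned that the long carbon-sulfur bond being formed and the weak carbon-oxygen bond being broken should ease the shift. The boat barrier should still stand above a chair barrier.

Unless something else is named, an energy here is an electronic energy at ωB97M-V/def2-TZVP on geometries from B3LYP-D3(BJ)/def2-SVP in the gas phase, and a barrier is counted from the reactant at its lowest located minimum. The calculation gives a barrier of 28.5 kcal/mol in electronic energy above the reactant at its lowest located minimum at ωB97M-V/def2-TZVP//B3LYP-D3(BJ)/def2-SVP in the gas phase. On the height of this saddle point, the blind forecast of 30.0 kcal/mol for the barrier in electronic energy above the reactant at its lowest located minimum at ωB97M-V/def2-TZVP//B3LYP-D3(BJ)/def2-SVP in the gas phase was 1.5 kcal/mol too high, which counts as a hit.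

Turning to the method of calculation, with the saddle point and the minima on both sides kept as optimised at B3LYP-D3(BJ)/def2-SVP, the barrier in electronic energy above the reactant at its lowest located minimum in the gas phase comes to 23.3 kcal/mol at B3LYP-D3(BJ)/def2-SVP, 28.6 kcal/mol at M06-2X/6-311+G(d,p), 29.7 kcal/mol at M06-2X/6-31G(d), 29.5 kcal/mol at ωB97X-D/def2-SVP and 28.5 kcal/mol at ωB97M-V/def2-TZVP. Each method can then be set against the level that supplied the geometries. In one comparison, in electronic energy in the gas phase, the change from B3LYP-D3(BJ)/def2-SVP to M06-2X/6-311+G(d,p)//B3LYP-D3(BJ)/def2-SVP raises the barrier, counted from the reactant at its lowest located minimum, by 5.3 kcal/mol. In a second, in electronic energy in the gas phase, the change from B3LYP-D3(BJ)/def2-SVP to M06-2X/6-31G(d)//B3LYP-D3(BJ)/def2-SVP raises the barrier, counted from the reactant at its lowest located minimum, by 6.4 kcal/mol. In a third, in electronic energy in the gas phase, the change from B3LYP-D3(BJ)/def2-SVP to ωB97X-D/def2-SVP//B3LYP-D3(BJ)/def2-SVP raises the barrier, counted from the reactant at its lowest located minimum, by 6.2 kcal/mol.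

A continuum solvent comes last. For acetonitrile, going from the gas phase to a conductor-like polarizable continuum model of acetonitrile at B3LYP-D3(BJ)/def2-SVP, in electronic energy, lowers the barrier, counted from the reactant at its lowest located minimum, by 1.2 kcal/mol, and going from the gas phase to the SMD (solvation model based on density) continuum model of acetonitrile at B3LYP-D3(BJ)/def2-SVP, in electronic energy, lowers the barrier, counted from the reactant at its lowest located minimum, by 1.3 kcal/mol. For toluene, going from the gas phase to a conductor-like polarizable continuum model of toluene at B3LYP-D3(BJ)/def2-SVP, in electronic energy, moves the barrier, counted from the reactant at its lowest located minimum, by 0.7 kcal/mol, which counts as about the same, and going from the gas phase to the SMD (solvation model based on density) continuum model of toluene at B3LYP-D3(BJ)/def2-SVP, in electronic energy, moves the barrier, counted from the reactant at its lowest located minimum, by 0.7 kcal/mol, which counts as about the same.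

The path ends in the thiolo compound `C=CCSC(=O)SCc1ccccc1`. The step shows a reaction energy of -14.8 kcal/mol in electronic energy between the minima at the two ends of the path at ωB97M-V/def2-TZVP//B3LYP-D3(BJ)/def2-SVP in the gas phase. The same path carries a reaction energy of -13.6 kcal/mol in electronic energy between the minima at the two ends of the path at B3LYP-D3(BJ)/def2-SVP in the gas phase. The calculation adds a reaction energy of -14.9 kcal/mol in electronic energy between the separate, relaxed molecules of the two sides at ωB97M-V/def2-TZVP//B3LYP-D3(BJ)/def2-SVP in the gas phase. The blind forecast of -15.0 kcal/mol for the reaction energy in electronic energy between the separate, relaxed molecules of the two sides at ωB97M-V/def2-TZVP//B3LYP-D3(BJ)/def2-SVP in the gas phase was 0.1 kcal/mol too low, which counts as a hit.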